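What can I read off this drawing, atom by atom?

Start with the groups around the reacting atoms in `C/[N+:7]([O-:1])=[CH:3]/c1ccc(Cl)cc1.CC(=O)[C:4]#[CH:8]>>CC(=O)[C:4]1=[CH:8][O:1][N:7](C)[C@@H:3]1c1ccc(Cl)cc1`. As drawn, from left to right, this step is a 1,3-dipolar cycloaddition of a nitrone to an alkyne.

Take the nitrone on the left. C3 carries one hydrogen and a phenyl ring with chlorine at its para position, and a double bond joins C3 to N7. N7 carries a methyl group and is bonded to O1; N7 is drawn with a positive formal charge and O1 with a negative one.

Now the alkyne. A triple bond joins C4 and C8. C4 carries an acetyl group, and C8 is the end of the chain, with one hydrogen.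

The right side shows one molecule with no formal charges. Two bonds are new. C3-C4 forms, joining the aryl-bearing carbon to the acetyl-bearing carbon. O1-C8 forms, joining the oxygen to the end of the alkyne. The product holds a ring of five atoms, running O1, N7, C3, C4, C8 and back to O1.

Look next at the multiple bonds. C3-N7 drops to a single bond, and C4-C8 drops to a double bond. No pair of atoms bonded on the left comes apart on the right.

In the product, C3 has four different neighbours: hydrogen, the aryl ring, N7 and C4. It is drawn as a stereocentre with one configuration. C4 has three neighbours: C3, C8 and the acetyl carbon. C8 has O1, C4 and its hydrogen.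

Reaction energies are differences between the separate, relaxed molecules of the two sides; the geometries come from B3LYP-D3(BJ)/def2-SVP and stay the same at both levels; electronic energies in the gas phase are used throughout. The reaction energy of this step is -52.8 kcal/mol at B3LYP-D3(BJ)/def2-SVP, -45.2 kcal/mol at B3LYP-D3(BJ)/def2-TZVP; the shift is +7.6 kcal/mol. In this class, with 416 steps counted, the shift has a median of +7.6 kcal/mol, eight of ten from +6.4 kcal/mol to +8.9 kcal/mol; this step is among those counted and lies inside that span. For a further step of this class, the estimate of the reaction energy at B3LYP-D3(BJ)/def2-TZVP is the value at B3LYP-D3(BJ)/def2-SVP plus 7.6 kcal/mol; the margin is 1.3 kcal/mol, that span's farthest reach from its median; the margin is on the shift between the two levels alone, not on how accurate either level is. On this step -52.8 kcal/mol plus 7.6 kcal/mol gives -45.2 kcal/mol, which is the value computed at B3LYP-D3(BJ)/def2-TZVP to the tenth.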